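The forecaster thought of the chain of three nitrogen atoms before anything else. The step as drawn is `CC(=O)[N-:9]/[N+:3](C)=[N:7]/C(F)F.FC(F)[C:6]#[CH:5]>>CC(=O)[N:9]1[N:3](C)[N:7](C(F)F)[CH:5]=[C:6]1C(F)F`. The step drawn here, read from left to right, is a 1,3-dipolar cycloaddition of an azimine to an alkyne. Partner A is `CC(=O)[N-:9]/[N+:3](C)=[N:7]/C(F)F`, which bears N3, N7 and N9, and partner B is `[CH:5]#[C:6]C(F)F`, which bears C5 and C6. As drawn, N9 carries the negative charge and an acetyl group, N3 carries the positive charge and a methyl group, and N7 carries a difluoromethyl group. On the alkyne, C6 bears a second difluoromethyl group and C5 bears a hydrogen. The new bonds are N7-C5 and N9-C6, and a five-membered ring closes.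

The forecaster reasoned that the acetyl group would drain density from N9, the richer terminus. It reasoned that the difluoromethyl group on C6 would polarise the alkyne and leave C5 the poorer carbon. N7 should then reach the terminal C5 with little resistance. The forecaster expected N9-C6 to lag, held back at the substituted carbon and by the acylated nitrogen. N7-C5 should therefore be the shorter forming bond at the transition state. The forecaster judged the azimine a high-energy dipole and the electron-poor alkyne a good match for it. It expected the barrier above the complex of the two partners to reflect that match. The forecaster reasoned that the alkyne carbons would be partway to trigonal geometry at that point, and that the transition state would be central, midway along the path.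

What follows is free energy (low modes after Grimme, 1 atm) at ωB97M-V/def2-TZVP on geometries from B3LYP-D3(BJ)/def2-SVP in the gas phase wherever nothing else is named, with each barrier counted from the complex of the two partners. Between the two ends of the path the calculation places a reaction energy of -57.2 kcal/mol in free energy (low modes after Grimme, 1 atm) between the minima at the two ends of the path at ωB97M-V/def2-TZVP//B3LYP-D3(BJ)/def2-SVP in the gas phase. What stands between the reactants and that product is the next question. The first height to state is a barrier in electronic energy above the separated molecules at B3LYP-D3(BJ)/def2-SVP in the gas phase that comes to 3.9 kcal/mol. Three terms stand behind that figure. The 12.9 kcal/mol of electronic energy to distort partner A, the 9.0 kcal/mol of electronic energy to distort partner B and the electronic interaction energy of -18.0 kcal/mol between them add up to the barrier of 3.9 kcal/mol in electronic energy above the separated molecules at B3LYP-D3(BJ)/def2-SVP in the gas phase. The electronic distortion energy of partner A at B3LYP-D3(BJ)/def2-SVP in the gas phase, 12.9 kcal/mol, is larger than that of partner B, 9.0 kcal/mol. Next comes a barrier in free energy (low modes after Grimme, 1 atm) above the complex of the two partners at ωB97M-V/def2-TZVP//B3LYP-D3(BJ)/def2-SVP in the gas phase that comes to 19.1 kcal/mol. The blind forecast of 22.0 kcal/mol for the barrier in free energy (low modes after Grimme, 1 atm) above the complex of the two partners at ωB97M-V/def2-TZVP//B3LYP-D3(BJ)/def2-SVP in the gas phase came out 2.9 kcal/mol too high.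

At the transition state the reacting atoms form a ring of five atoms. The next question is how close those atoms stand at that point. The optimised structure has N7-C5 measuring 2.16 Å at the transition state. The forecast of 2.15 Å for N7-C5 came out 0.01 Å too short, which counts as a hit. The second new bond appears with N9-C6 measuring 2.20 Å. The forecast of 2.38 Å for N9-C6 came out 0.18 Å too long. The closed ring then has N7-C5 measuring 1.43 Å at the product end of the path and N9-C6 measuring 1.43 Å.

How far have the bonds come on the way to that ring? Bond orders are Wiberg bond orders in the IAO basis and charges are IAO charges, at B3LYP-D3(BJ)/def2-SVP. The two new contacts carry a bond order of 0.32 for N7-C5 at the transition state and a bond order of 0.28 for N9-C6. The chain and the alkyne retain a bond order of 1.28 for N7-N3, a bond order of 1.33 for N9-N3 and a bond order of 2.50 for C5-C6. Along the path N7-C5 and N9-C6 change together. The path runs in one stage. In terms of progress, N7-C5 has made 31% of its change in bond order at the transition state, and N9-C6 has made 28% of its change in bond order. The two forming bonds have made 29% of their change in bond order on average. At the transition state, N7-C5 and N9-C6 are about equally far along. The blind forecast that the transition state would be central does not hold: the transition state is early.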